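The forecaster thought from the drawing alone. Here it is on the board: `C/[CH:9]=[S+:7]/[O-:5].FC(F)(F)[C:4]1=[CH:1]CCCC1>>C[C@@H:9]1[S:7][O:5][C@:4]2(C(F)(F)F)CCCC[C@H:1]12`. The step drawn here, read from left to right, is a 1,3-dipolar cycloaddition of a sulfine (a thiocarbonyl oxide) to an alkene. Partner A is `C/[CH:9]=[S+:7]/[O-:5]`, which bears O5, S7 and C9, and partner B is `FC(F)(F)[C:4]1=[CH:1]CCCC1`, which bears C1 and C4.

Let us read the drawing slowly, as anyone at this board can. In partner A, S7 stands between C9 and O5, and C9 carries a methyl group and one hydrogen. O5 has the formal negative charge and S7 the formal positive charge. In partner B, C1 and C4 share the double bond of a six-membered ring. C4 bears the trifluoromethyl group and C1 bears one hydrogen. Two bonds form, C9-C1 and O5-C4. C9-S7 and C1-C4 each drop to a single bond. The new ring holds five atoms: C9, S7, O5, C4 and C1.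

The forecaster reasoned that nothing inside either partner would break and that the drawn double bonds would simply become single bonds. The forecaster pictured the trifluoromethyl group draining electron density from the alkene. It reasoned that C1 would then be the electrophilic end of the alkene and that C4 would be a fully substituted carbon next to that group. The forecaster expected C9 to pair readily with C1, and it expected O5 to meet C4 in a weak, long interaction. The forecaster inferred a definite distance for C9-C1 at the transition state, and it expected O5-C4 to stand noticeably longer. The forecaster judged this alkene to be a somewhat sluggish dipolarophile, and it judged the sulfine to be a dipole of no great reactivity. It inferred a barrier from those two judgements, counted from the complex of the two partners. The forecaster pictured both bonds partly formed and the alkene already pyramidalising, and it concluded that the transition state would be central.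

Now we turn to the calculation, and we take the geometry of the saddle point before any energy. Here the path runs in one stage, and the saddle point carries a single imaginary frequency of 438i cm-1. We start with the carbon-carbon contact. The optimised structure has C9-C1 at 2.20 Å at the transition state. The forecast of 2.20 Å for C9-C1 was exactly right, which counts as a hit. We move across the ring to the contact that closes onto oxygen. Here the calculation has O5-C4 at 2.14 Å. The forecast of 2.40 Å for O5-C4 was 0.26 Å too long. To measure these contacts against finished bonds, we look along the path to the product, where we read C9-C1 at 1.55 Å at the product end of the path and O5-C4 at 1.42 Å.

Lengths are one ruler, and bond orders are another. For that second ruler, the charges are IAO charges and the bond orders are of Wiberg's kind, in the IAO basis, at B3LYP-D3(BJ)/def2-SVP. The bond order of C9-C1 at the transition state, 0.40, is larger than that of O5-C4, 0.31. The bonds that give up order stand at a bond order of 1.30 for C9-S7 at the transition state, a bond order of 1.45 for C1-C4 and a bond order of 1.13 for S7-O5. On a common scale, C9-C1 has covered 41% of the way to its product bond order, and O5-C4 has covered 33% of the way to its product bond order. On average the two forming bonds stand at 37% of their change in bond order, and the computed path has a synchronicity of 0.89 at the transition state. The blind forecast that the transition state would be central does not hold: the saddle point is early.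

While the board still has room, we write up the frontier orbitals of the two partners. Of the two ways of pairing them, the gap from the HOMO of partner B to the LUMO of partner A at B3LYP-D3(BJ)/def2-SVP, 5.3 eV, is smaller than the gap from the HOMO of partner A to the LUMO of partner B at B3LYP-D3(BJ)/def2-SVP, 6.4 eV. At the saddle point itself, partner B has given up 0.07 e of charge at the transition state, and partner A has taken up 0.07 e of charge at the transition state.

That leaves the energies, and we fix our terms before writing any down. The level is ωB97M-V/def2-TZVP//B3LYP-D3(BJ)/def2-SVP in the gas phase and the energies are given in electronic energy, unless something else is named; a barrier is counted from the complex of the two partners. Bending each partner into its saddle-point shape has a price, and the electronic distortion energy of partner A at B3LYP-D3(BJ)/def2-SVP in the gas phase, 14.3 kcal/mol, is larger than that of partner B, 12.4 kcal/mol. Once the distorted partners face each other, the calculation finds an electronic interaction energy of -17.5 kcal/mol between the two distorted partners at the transition state at B3LYP-D3(BJ)/def2-SVP in the gas phase. The whole step has a reaction energy in electronic energy between the minima at the two ends of the path at ωB97M-V/def2-TZVP//B3LYP-D3(BJ)/def2-SVP in the gas phase that comes to -27.6 kcal/mol. For the height of the saddle point itself, with the saddle point and the minima on both sides kept as optimised at B3LYP-D3(BJ)/def2-SVP, the barrier in electronic energy above the complex of the two partners in the gas phase comes to 19.1 kcal/mol at B3LYP-D3(BJ)/def2-SVP, 26.8 kcal/mol at M06-2X/def2-TZVP, 24.3 kcal/mol at ωB97X-D/6-311+G(d,p), 29.8 kcal/mol at ωB97X-D/def2-TZVP and 27.1 kcal/mol at ωB97M-V/def2-TZVP. The blind forecast of 19.0 kcal/mol for the barrier in electronic energy above the complex of the two partners at ωB97M-V/def2-TZVP//B3LYP-D3(BJ)/def2-SVP in the gas phase was 8.1 kcal/mol too low.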